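Next to the reacting atoms of `COC(=O)[C@@H]1[C@@H]([N+](=O)[O-])[C@H:5]2[C:6](=O)[O:8][C@@H:1]1[CH:4]=[CH:3]2>>O=[C:6]=[O:8].COC(=O)[C@@H]1[C@@H]([N+](=O)[O-])[CH:5]=[CH:3][CH:4]=[CH:1]1` sit two substituents: a nitro group on the ring carbon joined to C5, and a methyl ester group on the ring carbon joined to C1. These two substituted carbons are bonded to each other. The reactant holds an all-carbon ring of six atoms. Within the molecule, C5 and C1 each carry one hydrogen and no other substituent of their own, and each is bonded to one end of the double bond between C3 and C4: C5 to C3, and C1 to C4. C5 and C1 are also linked through a second path, in which C5 is bonded to C6, C6 to O8, and O8 to C1. C6 bears a carbonyl oxygen as well. The reaction splits this molecule into two products. C5-C6 breaks and C1-O8 breaks, and C6 leaves with O8 and its carbonyl oxygen as carbon dioxide, in which O8-C6 rises to a double bond. The other product is a cyclohexadiene: C5-C3 rises to a double bond, C4-C1 rises to a double bond, and C3-C4 drops to a single bond. For this reaction's class there is a card (a summary in numbers, counted over reactions of one class), made from 34 reactions that we computed ourselves; as drawn, each is a retro-Diels-Alder loss of carbon dioxide from the bicyclic adduct of a 2-pyrone and an alkene; these reactions all start from the adduct of 2-pyrone and an (E)-1,2-disubstituted alkene. A barrier counts from the minimum at the reactant end of the path; all energies are electronic, at ωB97M-V/def2-TZVP//B3LYP-D3(BJ)/def2-SVP in the gas phase. With 39.5 kcal/mol as their median, eight of ten of the card's barriers fall between 38.1 kcal/mol and 40.4 kcal/mol. Tried on its own members, each left out in turn, the median of the others misses the calculated barrier by 0.8 kcal/mol on the mean; 94% of these estimates lie within two kcal/mol. Left out in its turn, this reaction is given 39.5 kcal/mol. For this reaction the calculation gives a barrier of 39.4 kcal/mol. This barrier lies inside the span in which eight of ten of the card's barriers lie. The estimate is 0.1 kcal/mol too high; this miss is smaller than the card's mean error, 0.8 kcal/mol. At the saddle point, for C5-C6 the card's middle eight tenths run from 1.77 Å to 1.81 Å, the card's estimate is 1.78 Å, the calculated length 1.80 Å; for C1-O8 the card's middle eight tenths run from 2.15 Å to 2.21 Å, the card's estimate is 2.18 Å, the calculated length 2.14 Å.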